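Let us begin with what our forecaster could see, and what it could not: it had the structures, the list of bonds that change, the level and the medium, and it had no calculated number of any kind. So we put on the board what it had in front of it: `c1([C@]([O-:7])(OCC(F)(F)F)[NH2+:5]CCC)c(C)oc2c1c(Nc1cccc(F)c1)ncn2.[c:6]1([nH:10]cccc1)=[O:9]>>CCC[NH:5][C@@]([OH:7])(OCC(F)(F)F)c1c(C)oc2c1c(ncn2)Nc1cc(F)ccc1.[n:10]1[c:6]([OH:9])cccc1`.

The drawing shows a proton relay by way of 2-pyridone which converts a zwitterionic tetrahedral adduct into the neutral form.

Let us read the drawing slowly. In the substrate N5 carries H5 and the positive charge, and O7 carries the negative charge, on the same carbon as N5. In the pyridone H10 sits on N10, and O9 is doubly bonded to C6. In the products O7 bears the former H10, N5 is a neutral nitrogen, N10 is a bare ring nitrogen, and O9 bears the former H5 as a hydroxyl group on C6. Two bonds form, O7-H10 and H5-O9, and two break, N5-H5 and N10-H10.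

What did the forecaster make of this? The forecaster reasoned that a charge-separated adduct in the gas phase should be very high in energy. It reasoned that removing that separation should release a great deal of energy, and that the transition state should therefore be very early. The barrier should be essentially the cost of compressing the contacts between the partners and of reorganising them slightly. The forecaster pictured H5 closer to N5 than to O9 at the saddle. It expected N5-H5 to be merely stretched and H5-O9 to be a bond in the making.

Now we turn to the calculation. Behind both energies and geometries stands OrbMol v2 (a neural network potential). For the energies we note that energies are gas-phase free energy (298 K and 1 atm, low modes after Grimme), measured from the starting minimum; in that minimum the molecules form a single complex.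

How high is the step, and what do the four bonds to hydrogen look like at the saddle point? For the height we get a barrier of 3.7 kcal/mol; the blind forecast of 3.0 kcal/mol for the barrier was 0.7 kcal/mol too low. Beside that barrier we write a reaction energy that comes to 0.2 kcal/mol between the two end minima, with the products together as one complex. At this level, and between these minima, the forecaster's guess of a large release of energy did not hold. The start is one located arrangement of the partners, in one conformer, which need not be the lowest.

Let us take the proton on the pyridone side. For H10 the optimised structures give N10-H10 at 1.03 Å at the path's reactant end and N10-H10 measuring 1.11 Å in the transition structure. On its oxygen side we write O7-H10 measuring 1.44 Å at the transition state and O7-H10 measuring 1.00 Å at the path's end. Wiberg bond orders stem from GFN2-xTB. Around H10 the saddle point carries a bond order of 0.66 for N10-H10 at the saddle point and a bond order of 0.22 for O7-H10. Inside the pyridone we note a bond order of 1.28 for O9-C6.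

Now H5, the proton on the nitrogen of the substrate. Here the computation returns N5-H5 at 1.06 Å at the start of the path and N5-H5 measuring 1.45 Å at the saddle point. The guess of 1.15 Å for N5-H5 lay 0.30 Å too short. That bond carries a bond order of 0.27 for N5-H5.

One bond remains on the board, the one between H5 and the oxygen of the pyridone. It comes with a bond order of 0.59 for H5-O9. For its length we have H5-O9 at 0.99 Å at the product end of the path and H5-O9 measuring 1.10 Å at the saddle. The forecast of 1.40 Å for H5-O9 proved 0.30 Å too long. The potential imitates ωB97M-V/def2-TZVPD. The energy of the saddle point was lowered by three tenths of a kcal/mol, a shift fitted to DFT on related steps. Not drawn is a hydrogen bond at all three points, from a hydrogen on nitrogen of the substrate to O7.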